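Bonds first, and I read them off `CC(=O)O[C:2]1=[CH:7][CH2:8][S:3](=O)(=O)[C@@H:5]1C>>CC(=O)O/[C:2]([CH:7]=[CH2:8])=[CH:5]\C.O=[S:3]=O`. Two bonds have to break: C8-S3 and C5-S3. Both of them end at S3. No bond forms between atoms that were apart. C8-C7 rises to a double bond. C2-C5 rises to a double bond. C7-C2 drops to a single bond. Now I check the skeleton. The ring as drawn has five atoms: C2, C7, C8, S3 and C5. C2 carries the acetoxy group. C5 carries the methyl group. S3 carries two oxygens and leaves with them. The four carbons C8, C7, C2 and C5 stay in one open chain. That settles the bookkeeping. The step drawn here, read from left to right, is a cheletropic loss of sulfur dioxide from a 3-sulfolene to a diene.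

Now the calculation. The saddle point and the minima on both sides were optimised at B3LYP-D3(BJ)/def2-SVP. I stay on those structures. Two other levels come in as single points on them: M06-2X/6-311+G(d,p) and PBE0-D3(BJ)/def2-TZVP. So I have three questions. What does going to each of these levels do to the barrier? How high is the barrier at each level? What is the energy of the whole step at each level? One convention comes first: barriers are counted from the reactant at its lowest located minimum; unless something else is named they are given in electronic energy, in the gas phase, at B3LYP-D3(BJ)/def2-SVP.

I take the shifts in the order in which I named the levels. In electronic energy in the gas phase, the change from B3LYP-D3(BJ)/def2-SVP to M06-2X/6-311+G(d,p)//B3LYP-D3(BJ)/def2-SVP raises the barrier, counted from the reactant at its lowest located minimum, by 8.2 kcal/mol. I note that and turn to the other level. In electronic energy in the gas phase, the change from B3LYP-D3(BJ)/def2-SVP to PBE0-D3(BJ)/def2-TZVP//B3LYP-D3(BJ)/def2-SVP raises the barrier, counted from the reactant at its lowest located minimum, by 11.9 kcal/mol.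

Now the barriers themselves, in that same order, with the level of the geometry at the head. Keeping the structures of the saddle point and of the minima on both sides as B3LYP-D3(BJ)/def2-SVP gave them, the barrier in electronic energy above the reactant at its lowest located minimum in the gas phase is 18.9 kcal/mol at B3LYP-D3(BJ)/def2-SVP, 27.1 kcal/mol at M06-2X/6-311+G(d,p) and 30.8 kcal/mol at PBE0-D3(BJ)/def2-TZVP.

One question remains: the energy of the whole step. I keep the order of levels and write the values down one at a time. I begin with a 7.3 kcal/mol reaction energy in electronic energy between the separate, relaxed molecules of the two sides at B3LYP-D3(BJ)/def2-SVP in the gas phase. Beside it I write a 13.1 kcal/mol reaction energy in electronic energy between the separate, relaxed molecules of the two sides at M06-2X/6-311+G(d,p)//B3LYP-D3(BJ)/def2-SVP in the gas phase. The third entry is a 23.6 kcal/mol reaction energy in electronic energy between the separate, relaxed molecules of the two sides at PBE0-D3(BJ)/def2-TZVP//B3LYP-D3(BJ)/def2-SVP in the gas phase.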